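`C[C:8](F)=[CH2:3].N#Cc1cccc([C:5](=[O:7])[O:10][OH:2])c1`

On the alkene, C8 bears a fluorine atom and a methyl group, while C3 is a methylene end with two hydrogens. On the other molecule, a benzene ring carries C5 and, meta to it, a cyano group; C5 holds the carbonyl oxygen O7 and is singly bonded to O10, and O10 is joined to the terminal oxygen O2, which bears H2. The reaction as drawn is `C[C:8](F)=[CH2:3].N#Cc1cccc([C:5](=[O:7])[O:10][OH:2])c1>>C[C@:8]1(F)[CH2:3][O:2]1.N#Cc1cccc([C:5]([OH:7])=[O:10])c1`. The step drawn here, read from left to right, is an epoxidation of an alkene by a peracid (the Prilezhaev reaction). The left side holds a fluoroalkene and a peracid, and the right side holds an epoxide and a carboxylic acid. The epoxide is a ring of three atoms, one oxygen and two carbons. The oxygen of that ring is O2, which leaves O10 and passes to the two alkene carbons: C3-O2 and C8-O2 are new bonds, O2-O10 breaks, and C3-C8 drops to a single bond. In the epoxide, C8 bears the fluorine atom, the methyl group, C3 and O2, and the drawing gives this carbon one configuration. H2 passes from O2 to O7: O2-H2 breaks and H2-O7 forms. O7 is now the hydroxyl oxygen of the acid, with C5-O7 dropping to a single bond, and O10 is its carbonyl oxygen, with O10-C5 rising to a double bond. Only the level of the energy changes: the geometries are those of B3LYP-D3(BJ)/def2-SVP; electronic energies in the gas phase are used throughout; by reaction energy is meant the difference between the separate, relaxed molecules of the two sides. For this step the calculation gives a reaction energy of -53.2 kcal/mol at B3LYP-D3(BJ)/def2-SVP and of -54.7 kcal/mol at ωB97M-V/def2-TZVP: the reaction energy shifts by -1.5 kcal/mol. Over 503 counted steps of this class, the median shift is -2.0 kcal/mol, with eight of ten between -2.8 kcal/mol and -1.4 kcal/mol; this step, one of those counted, lies inside that span. With a further step of this class in hand, the class's rule gives its reaction energy at ωB97M-V/def2-TZVP as the one at B3LYP-D3(BJ)/def2-SVP less 2.0 kcal/mol, with a margin of 0.8 kcal/mol, that span's farthest reach from its median; that margin is on the change of level alone. On this step: -53.2 kcal/mol less 2.0 kcal/mol gives -55.2 kcal/mol, where ωB97M-V/def2-TZVP gives -54.7 kcal/mol; the difference, 0.5 kcal/mol, is inside the margin.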